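`C/[N+:2]([CH2-:5])=[CH:9]/c1ccc(F)cc1.FC(F)(F)[C:8]#[CH:3]`

A student asks: four alkynes meet one and the same partner and carry four different groups on C8, so what is worth comparing between them?

Which quantity at the transition state goes along with the barrier when the group on C8 is exchanged? Let us begin with one drawing and read it slowly, taking the trifluoromethyl member: `C/[N+:2]([CH2-:5])=[CH:9]/c1ccc(F)cc1.FC(F)(F)[C:8]#[CH:3]>>C[N:2]1[CH2:5][C:8](C(F)(F)F)=[CH:3][C@@H:9]1c1ccc(F)cc1`.

One partner, `C/[N+:2]([CH2-:5])=[CH:9]/c1ccc(F)cc1`, stays the same throughout. Its N2 bears a positive formal charge and a methyl group. N2 is bonded to C5, a methylene end with a negative formal charge, and doubly bonded to C9, which bears a hydrogen and the fluorophenyl ring. The other partner, `FC(F)(F)[C:8]#[CH:3]`, has a triple bond between C3 and C8. C3 bears a hydrogen, and C8 bears the group that varies.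

Now look at what has to happen. Two bonds form, C9-C3 and C5-C8: the two carbon ends of the one partner reach across to the two carbons of the triple bond. The reacting atoms N2, C5, C8, C3 and C9 form a ring of five atoms at the transition state, in each of the four members. In the product, `C[N:2]1[CH2:5][C:8](C(F)(F)F)=[CH:3][C@@H:9]1c1ccc(F)cc1`, C9-N2 drops to a single bond, and C3 and C8 are joined by a double bond. That product is a five-membered ring, and N2 and C5 carry no formal charge in it. C5 has become a ring methylene between N2 and C8, and C9 is a ring carbon that keeps its hydrogen and its fluorophenyl ring.

What differs from member to member? The other three alkynes are `[CH:3]#[C:8]Cl` for the chloro member, `[CH:3]#[C:8]SC` for the methylthio member and `[CH:3]#[C:8]Br` for the bromo member. The change sits directly on a reacting atom: C8, the carbon that takes up the new bond to C5. Its neighbour C3, the carbon that takes up the new bond to C9, bears only its hydrogen in every member. Sorted by the atom that is attached to C8, the members fall into three kinds. The chloro and bromo members place a halogen there, the methylthio member places a sulfur, and the trifluoromethyl member places a carbon that bears three fluorines.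

Several questions are open now. Does the reaction energy go with the barrier? Does the progress of the new bonds, or the evenness of that progress? The charge on C8? The length of C9-C3? We take them one at a time, but the barriers have to stand in front of us to begin with.

A word on the energies comes here: what follows is electronic energy at ωB97M-V/def2-TZVP on geometries from B3LYP-D3(BJ)/def2-SVP in the gas phase, with each barrier counted from the separated molecules, wherever nothing else is named. How high is the barrier for each alkyne? In rising order of the barrier in electronic energy above the separated molecules at ωB97M-V/def2-TZVP//B3LYP-D3(BJ)/def2-SVP in the gas phase: the trifluoromethyl member, -4.8 kcal/mol; the methylthio member, -1.6 kcal/mol; the bromo member, 0.5 kcal/mol, and the chloro member, 1.2 kcal/mol, about the same. The four values span a range of 6.0 kcal/mol between the lowest and the highest value of the barrier in electronic energy above the separated molecules at ωB97M-V/def2-TZVP//B3LYP-D3(BJ)/def2-SVP in the gas phase in the series.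

The candidates can now be called in turn. Start from the two ends of the whole reaction, the separated partners and the finished ring. What does the reaction energy look like for these four? In rising order of the reaction energy in electronic energy between the separate, relaxed molecules of the two sides at ωB97M-V/def2-TZVP//B3LYP-D3(BJ)/def2-SVP in the gas phase: the trifluoromethyl member, -94.1 kcal/mol, and the chloro member, -93.7 kcal/mol, and the bromo member, -93.1 kcal/mol, about the same; the methylthio member, -88.6 kcal/mol.

Next we move to the saddle point itself, and the words for it need fixing: by bond order is meant the Wiberg bond order in the IAO basis, by charge the IAO charge, at B3LYP-D3(BJ)/def2-SVP. How far along the path does that point lie? The transition state is early in all four members. In numbers, the two forming bonds have made 14% of their change in bond order on average at the transition state of the trifluoromethyl member, and the two forming bonds have made 18% of their change in bond order on average at the transition state of the chloro member. The remaining two alkynes come next: the two forming bonds have made 19% of their change in bond order on average at the transition state of the methylthio member, and the two forming bonds have made 17% of their change in bond order on average at the transition state of the bromo member.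

Do the two new bonds share the change evenly, or does one of them run away from the other? In rising order of the synchronicity at the transition state: the bromo member, 0.87, and the chloro member, 0.87, about the same; the methylthio member, 0.96, and the trifluoromethyl member, 0.96, about the same. Member by member, C5-C8 and C9-C3 are about equally far along at the transition state of the trifluoromethyl member, and C5-C8 and C9-C3 are about equally far along at the transition state of the chloro member. For the remaining pair, at the transition state of the methylthio member, C9-C3 and C5-C8 are about equally far along, and C5-C8 and C9-C3 are about equally far along at the transition state of the bromo member.

Go back to the place of the change. The varying group sits on C8. The next candidate is the charge on that very atom. In rising order of the charge on C8 at the transition state: the methylthio member, -0.24 e; the bromo member, -0.20 e; the chloro member, -0.14 e, and the trifluoromethyl member, -0.13 e, about the same. Does the charge on C8 go along with the barrier? Among the four members, in two of the four pairs that differ in both, the lower barrier in electronic energy above the separated molecules at ωB97M-V/def2-TZVP//B3LYP-D3(BJ)/def2-SVP in the gas phase goes with the more negative charge on C8 at the transition state, in the other two with the less negative: the two do not go one way together; in one further pair the barrier differs though that charge does not.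

One candidate is left, the distance across C9-C3. In the four optimised structures, in rising order of the length of C9-C3 at the transition state: the methylthio member, 2.44 Å; the trifluoromethyl member, 2.59 Å; the chloro member, 2.63 Å, and the bromo member, 2.64 Å, about the same. Does the barrier go along with that distance? Among the four members, in four of the five pairs that differ in both, the lower barrier in electronic energy above the separated molecules at ωB97M-V/def2-TZVP//B3LYP-D3(BJ)/def2-SVP in the gas phase goes with the shorter C9-C3 distance at the transition state, in the other one with the longer.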